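Notes for later: one step, forecast first, then the calculation. The forecaster had the structures, the bonds that change, the level and the medium. It saw no number of the calculation. What it saw was this step: `C[C:2]1=[CH:4]C[CH:7]=[CH:1]1.FC(F)[CH:8]=[O:6]>>C[C:2]1=[CH:1][C@@H:7]2C[C@H:4]1[O:6][C@H:8]2C(F)F`.

The step drawn here, read from left to right, is a hetero-Diels-Alder reaction of a diene with a heterodienophile.

Partner A is `C[C:2]1=[CH:4]C[CH:7]=[CH:1]1`, which bears C1, C2, C4 and C7, and partner B is `[O:6]=[CH:8]C(F)F`, which bears O6 and C8.

The drawing alone gives a fair amount. Partner A is a five-membered ring with a methyl group on C2 and a methylene carbon between C4 and C7. Partner B carries the difluoromethyl group on C8. Two bonds form, C7-C8 and C4-O6, so a new ring closes across the two ends of the diene. C1-C2 rises to a double bond. C7-C1, C2-C4 and C8-O6 each drop to a single bond.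

Now the forecaster's line of thought, kept apart from everything computed. The forecaster reasoned that the difluoromethyl group would pull electron density out of the carbonyl, which would make C8 strongly electrophilic and lower the empty orbital of partner B. It thought partner A electron-rich and locked by its ring in a reactive cisoid shape, and it judged that the methyl group on C2 would add a little donor ability. It reasoned from the locked diene and the strongly activated carbonyl to a figure for the barrier. The main interaction should be the diene end at C7 attacking C8, and the forecaster inferred that C7-C8 would be developed much further than C4-O6. O6 was thought to be the donor end of the dienophile, so the carbon-oxygen bond should stay clearly longer at the transition state. The forecaster concluded that the transition state would be central, since one bond should have come a good way while the other should stay long and the ring should not yet be flat, though it was mistaken to suppose that the ring ends up flat: the diene ring starts flat, and every ring of the bridged product is puckered.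

On to the computed path. The reacting atoms form a ring of six atoms at the transition state, and the path is the exo one. The path has a single stage.

How far apart are the reacting atoms at the saddle point? The optimised structure has C7-C8 at 1.97 Å at the transition state; the forecast of 2.05 Å for C7-C8 was 0.08 Å too long, which counts as a hit. For the other forming bond it has C4-O6 at 2.15 Å. The forecast of 2.45 Å for C4-O6 was 0.30 Å too long. For scale, the finished product carries C7-C8 at 1.56 Å at the product end of the path and C4-O6 at 1.46 Å.

Lengths alone leave the electronic side open, so bond orders come next. By bond order is meant the Wiberg bond order in the IAO basis, by charge the IAO charge, at B3LYP-D3(BJ)/def2-SVP. The saddle point has C7-C8 with a bond order of 0.50 at the transition state and C4-O6 with a bond order of 0.29. Inside partner A the same structure has C1-C2 with a bond order of 1.42, C7-C1 with a bond order of 1.33 and C2-C4 with a bond order of 1.41. Inside partner B it has C8-O6 with a bond order of 1.43.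

How far has each forming bond come? C7-C8 has made 51% of its change in bond order, and C4-O6 has made 32% of its change in bond order. The two forming bonds have made 42% of their change in bond order on average. The structure also carries a synchronicity of 0.77 at the transition state. As for where the saddle point sits on the path, the blind forecast that the transition state would be central holds: the transition state is central.

Energies last. Unless something else is named, an energy here is an electronic energy at ωB97M-V/def2-TZVP on geometries from B3LYP-D3(BJ)/def2-SVP in the gas phase and a barrier is counted from the separated molecules. Over the whole step the calculation gives a -19.3 kcal/mol reaction energy at ωB97M-V/def2-TZVP//B3LYP-D3(BJ)/def2-SVP in the gas phase, in electronic energy, between the separate, relaxed molecules of the two sides.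

Pulling each partner into its saddle-point geometry has a price. The electronic distortion energy of partner B at B3LYP-D3(BJ)/def2-SVP in the gas phase, 15.7 kcal/mol, is smaller than that of partner A, 21.2 kcal/mol. Opposite that stands an electronic interaction energy of -26.5 kcal/mol between the two distorted partners at the transition state at B3LYP-D3(BJ)/def2-SVP in the gas phase.

Then the height of the climb itself. Level after level on the same structures (the saddle point and the minima on both sides, from B3LYP-D3(BJ)/def2-SVP), the barrier in electronic energy above the separated molecules in the gas phase reads 10.5 kcal/mol at B3LYP-D3(BJ)/def2-SVP, 9.3 kcal/mol at B3LYP-D3(BJ)/6-31G(d), 14.5 kcal/mol at B3LYP-D3(BJ)/def2-TZVP, 15.5 kcal/mol at M06-2X/def2-TZVP and 14.9 kcal/mol at ωB97M-V/def2-TZVP. The blind forecast of 17.0 kcal/mol for the barrier in electronic energy above the separated molecules at ωB97M-V/def2-TZVP//B3LYP-D3(BJ)/def2-SVP in the gas phase was 2.1 kcal/mol too high.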